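Which bonds change in `C1CCC(CC[S@@H+:4][SiH2-:5])C1>>C1CCC(CC[S:4][SiH3:5])C1`, and how high is the barrier to that change? The step drawn here, read from left to right, is a shift of a hydrogen from sulfur to silicon in the Lewis adduct of a silylene with a single thiol molecule, the second half of the insertion into the S-H bond, computed in the gas phase.

Read the two sides atom by atom. On the left, S4 is bonded to H4, to Si5 and to the carbon chain, with a formal positive charge on S4 and a formal negative charge on Si5. On the right, both atoms are neutral, the former H4 is bonded to Si5, and Si5 carries three hydrogens. So the Si5-H4 bond forms and the S4-H4 bond breaks, while Si5-S4 is drawn single on both sides. The remainder is a five-membered carbon ring with a two-carbon chain.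

How long are the two reacting bonds on the way across? The ends of the path have S4-H4 at 1.35 Å at the reactant end of the path and Si5-H4 at 1.49 Å at the product end of the path. Between them stand lengths of 1.66 Å for Si5-H4 and 1.62 Å for S4-H4 at the transition state.

The charges are IAO charges and the bond orders are of Wiberg's kind, in the IAO basis, at B3LYP-D3(BJ)/def2-SVP. How far has each bond come by this measure? Here the calculation finds a bond order of 0.53 for Si5-H4 at the transition state and a bond order of 0.45 for S4-H4. Si5-H4 has covered 57% of the way to its product bond order, and S4-H4 has covered 56% of the way to its product bond order. Si5-H4 and S4-H4 are about equally far along at the transition state.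

Where between reactant and product does this structure lie? On average the two forming and breaking bonds stand at 57% of their change in bond order at the transition state, and the computed path has a synchronicity of 0.99 at the transition state. This is a central transition state. The path has a single stage.

What becomes of the drawn charges on S4 and Si5? The path opens with S4 with a charge of 0.21 e at the reactant end of the path and Si5 with a charge of -0.07 e. It reaches S4 with a charge of -0.04 e at the transition state and Si5 with a charge of 0.17 e.

How high is the climb, and where does the step end? Here the level is ωB97M-V/def2-TZVP//B3LYP-D3(BJ)/def2-SVP in the gas phase, energies are told in enthalpy and a barrier is measured from the reactant at its lowest located minimum, save where something else is named. The calculation gives a barrier that comes to 16.9 kcal/mol in enthalpy above the reactant at its lowest located minimum at ωB97M-V/def2-TZVP//B3LYP-D3(BJ)/def2-SVP in the gas phase. The step closes with a reaction energy that comes to -43.8 kcal/mol in enthalpy between the reactant and the product, each at its lowest located minimum at ωB97M-V/def2-TZVP//B3LYP-D3(BJ)/def2-SVP in the gas phase.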